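`CC(C)Oc1cc[c:4](-[c:2]2[n:7][o:1][c:8](=O)[o:5]2)cn1`

Which groups sit on the reacting atoms? C2 lies in a five-membered ring and carries a pyridine ring through C4. N7 and O5 are its ring neighbours. O1 stands next to N7, and C8, with its carbonyl oxygen, closes the ring between O1 and O5. An isopropoxy group sits on the pyridine carbon next to the ring nitrogen.

What changes between the two sides? The reaction as drawn is `CC(C)Oc1cc[c:4](-[c:2]2[n:7][o:1][c:8](=O)[o:5]2)cn1>>CC(C)Oc1cc[c:4]([N:7]=[C:2]=[O:5])cn1.O=[C:8]=[O:1]`. The step drawn here, read from left to right, is a loss of carbon dioxide from a dioxazolone to an isocyanate (the Lossen type). On the way, C4-N7 forms, while C4-C2, N7-O1 and C8-O5 break.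

What would one foresee from these structures? The forecaster pictured the pyridine ring sliding from C2 to N7 as carbon dioxide leaves. It argued that the alkoxy group would partly offset the pull of the pyridine nitrogen. The pyridine ring should then migrate reasonably well. The forecaster reasoned that carbon dioxide would be an excellent leaving fragment. It judged that the weak nitrogen-oxygen bond should let the ring decompose on heating. The forecaster expected the step to release energy in large measure. It reasoned that a weak single bond would be traded for two very stable products.

How high is the climb? Here, unless something else is named, an energy here is an electronic energy at ωB97M-V/def2-TZVP on geometries from B3LYP-D3(BJ)/def2-SVP in the gas phase, and a barrier is counted from the reactant at its lowest located minimum. The calculation arrives at a barrier of 44.3 kcal/mol in electronic energy above the reactant at its lowest located minimum at ωB97M-V/def2-TZVP//B3LYP-D3(BJ)/def2-SVP in the gas phase. The blind forecast of 33.0 kcal/mol for the barrier in electronic energy above the reactant at its lowest located minimum at ωB97M-V/def2-TZVP//B3LYP-D3(BJ)/def2-SVP in the gas phase came out 11.3 kcal/mol too low.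

Does that figure depend on the kind of energy? Zero-point energy is the energy of vibration that a molecule retains even at absolute zero. With this term the step has a barrier of 41.2 kcal/mol in electronic energy with zero-point energy above the reactant at its lowest located minimum at ωB97M-V/def2-TZVP//B3LYP-D3(BJ)/def2-SVP in the gas phase. Enthalpy gives a barrier of 41.9 kcal/mol in enthalpy above the reactant at its lowest located minimum at ωB97M-V/def2-TZVP//B3LYP-D3(BJ)/def2-SVP in the gas phase. Free energy in the harmonic treatment gives a barrier of 40.0 kcal/mol in free energy (harmonic, 1 atm) above the reactant at its lowest located minimum at ωB97M-V/def2-TZVP//B3LYP-D3(BJ)/def2-SVP in the gas phase. Treating the low modes separately gives a barrier of 40.4 kcal/mol in free energy (low modes after Grimme, 1 atm) above the reactant at its lowest located minimum at ωB97M-V/def2-TZVP//B3LYP-D3(BJ)/def2-SVP in the gas phase. The change of standard state then leaves a barrier of 40.0 kcal/mol in free energy (harmonic, 1 M) above the reactant at its lowest located minimum at ωB97M-V/def2-TZVP//B3LYP-D3(BJ)/def2-SVP in the gas phase. With the low-mode treatment, the same standard state has a barrier of 40.4 kcal/mol in free energy (low modes after Grimme, 1 M) above the reactant at its lowest located minimum at ωB97M-V/def2-TZVP//B3LYP-D3(BJ)/def2-SVP in the gas phase.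

What do other levels make of the same geometries? On the geometries optimised at B3LYP-D3(BJ)/def2-SVP, the saddle point's and those of the minima on both sides, the barrier in electronic energy above the reactant at its lowest located minimum in the gas phase comes to 41.2 kcal/mol at B3LYP-D3(BJ)/def2-SVP, 48.5 kcal/mol at PBE0-D3(BJ)/def2-SVP, 45.7 kcal/mol at PBE0-D3(BJ)/def2-TZVP, 42.3 kcal/mol at ωB97X-D/6-311+G(d,p) and 44.3 kcal/mol at ωB97M-V/def2-TZVP. Set against the geometry's own level, in electronic energy in the gas phase, the change from B3LYP-D3(BJ)/def2-SVP to PBE0-D3(BJ)/def2-SVP//B3LYP-D3(BJ)/def2-SVP raises the barrier, counted from the reactant at its lowest located minimum, by 7.3 kcal/mol. In electronic energy in the gas phase, the change from B3LYP-D3(BJ)/def2-SVP to PBE0-D3(BJ)/def2-TZVP//B3LYP-D3(BJ)/def2-SVP raises the barrier, counted from the reactant at its lowest located minimum, by 4.5 kcal/mol. In electronic energy in the gas phase, the change from B3LYP-D3(BJ)/def2-SVP to ωB97X-D/6-311+G(d,p)//B3LYP-D3(BJ)/def2-SVP raises the barrier, counted from the reactant at its lowest located minimum, by 1.1 kcal/mol.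

Where does the step lead? The path ends with a -39.3 kcal/mol reaction energy in electronic energy between the minima at the two ends of the path at ωB97M-V/def2-TZVP//B3LYP-D3(BJ)/def2-SVP in the gas phase. The geometry's own level shows a -44.5 kcal/mol reaction energy in electronic energy between the minima at the two ends of the path at B3LYP-D3(BJ)/def2-SVP in the gas phase. The separated products show a -36.0 kcal/mol reaction energy in electronic energy between the separate, relaxed molecules of the two sides at ωB97M-V/def2-TZVP//B3LYP-D3(BJ)/def2-SVP in the gas phase. The blind forecast of -55.0 kcal/mol for the reaction energy in electronic energy between the separate, relaxed molecules of the two sides at ωB97M-V/def2-TZVP//B3LYP-D3(BJ)/def2-SVP in the gas phase came out 19.0 kcal/mol too low.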